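`C=C/[CH:9]=[N+:1](/C)[O-:2].NC(=O)[CH:5]=[CH2:7]`

The ring in which the bonds change has five atoms: C9, N1 and O2 from one partner, C5 and C7 from the other. The first partner is `C=C/[CH:9]=[N+:1](/C)[O-:2]`, in which C9 is drawn with a double bond to the positively charged N1, and N1 carries a methyl group and the negatively charged O2. C9 also bears a vinyl group. The second partner is `NC(=O)[CH:5]=[CH2:7]`, an alkene whose C5 holds the primary amide group and whose C7 is the unsubstituted methylene end.

What has to happen can be read from the product, `C=C[C@H:9]1[N:1](C)[O:2][CH2:7][C@H:5]1C(N)=O`. C9-C5 forms, and O2-C7 forms. C9-N1 drops to a single bond, and C5-C7 drops to a single bond. The formal charges on N1 and O2 are gone in the product, and the vinyl group and the amide group stand on neighbouring ring carbons. The transition state located for this stereoisomer is the exo one, with the amide carbonyl group s-trans to the C5-C7 double bond.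

Three questions are open. Do the bond changes come in one sweep, or is there a pause along the way? Where on the path does the top of the energy profile lie? And how high is it?

Two conventions are needed for what comes next. For the bonds, charges are IAO charges and bond orders are Wiberg bond orders in the IAO basis. For the energies, unless something else is named, an energy here is an electronic energy at B3LYP-D3(BJ)/def2-SVP in the gas phase, and a barrier is counted from the complex of the two partners.

The question of a pause is taken up at once. In the calculation, along the path the bonds change in one stage.

Now to the path itself, walked from the reactant end. The things to watch are the two gaps across which the partners join, C9 to C5 on the carbon side and O2 to C7 on the oxygen side, each with its bond order, and the energy beside them. A point near the middle of the stretch is a good place to look: 49% into the stretch of the path in which the bonds change, the electronic energy at B3LYP-D3(BJ)/def2-SVP in the gas phase stands at 17.9 kcal/mol above the complex of the two partners; C9-C5 is 2.31 Å long (bond order 0.28), O2-C7 is 1.99 Å long (0.40).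

How does each new bond move through its own change? On the carbon side, C9-C5 reaches half of its change at 64% of the stretch of the path in which the bonds change. On the oxygen side, O2-C7 reaches half of its change at 55% of that stretch.

Where is the top? The computed path shows that the transition state comes at 55% of that stretch. As a verdict on its position, judged by how far the bond changes have come, the transition state is central.

How high is it? The climb comes out as an 18.3 kcal/mol barrier in electronic energy above the complex of the two partners at B3LYP-D3(BJ)/def2-SVP in the gas phase. A single-point energy on the same geometries yields a 19.7 kcal/mol barrier in electronic energy above the complex of the two partners at ωB97M-V/def2-TZVP//B3LYP-D3(BJ)/def2-SVP in the gas phase.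

What remains is the product end of the stretch, where the five-membered ring of the isoxazolidine is taking its final shape. The same two distances and the energy are again what to look at: 97% into the stretch of the path in which the bonds change, the electronic energy at B3LYP-D3(BJ)/def2-SVP in the gas phase stands at 6.1 kcal/mol below the complex of the two partners; C9-C5 is 1.68 Å long (bond order 0.87), O2-C7 is 1.48 Å long (0.92).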